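`C[C:4]1=[CH:2][C@H:8](c2ncco2)[O:3]1`

The reactant is a four-membered ring made up of O3, C4, C2 and C8. C4 carries a methyl group and is joined by a double bond to C2, which carries one hydrogen. C8 carries one hydrogen and an oxazole ring, attached through the ring carbon that lies between its nitrogen and its oxygen. O3 bridges C4 and C8. The step as drawn is `C[C:4]1=[CH:2][C@H:8](c2ncco2)[O:3]1>>C[C:4](/[CH:2]=[CH:8]/c1ncco1)=[O:3]`. The step drawn here, read from left to right, is a four-electron ring opening of a 2H-oxete. O3-C8 breaks, O3-C4 rises to a double bond, C2-C8 rises to a double bond, and C4-C2 drops to a single bond. In the product, the methyl group stands on the carbonyl carbon C4, and the oxazole ring stands on C8, one end of a trans carbon-carbon double bond. How high is the saddle point of this step above the reactant? How much energy separates the two sides? And how far do these numbers differ from one level of theory to another? The saddle point and the minima on both sides were optimised at B3LYP-D3(BJ)/def2-SVP, and every other level here is a single point on those geometries. Throughout, energies are given in electronic energy at B3LYP-D3(BJ)/def2-SVP in the gas phase, unless something else is named, and a barrier is counted from the reactant at its lowest located minimum. For this step, the calculation gives a 19.1 kcal/mol barrier in electronic energy above the reactant at its lowest located minimum at B3LYP-D3(BJ)/def2-SVP in the gas phase. The two sides are separated by a -33.5 kcal/mol reaction energy in electronic energy between the separate, relaxed molecules of the two sides at B3LYP-D3(BJ)/def2-SVP in the gas phase. The next level differs from the geometry's own in its basis set alone. Its single point yields an 18.3 kcal/mol barrier in electronic energy above the reactant at its lowest located minimum at B3LYP-D3(BJ)/6-31G(d)//B3LYP-D3(BJ)/def2-SVP in the gas phase. For the two sides, it yields a -33.6 kcal/mol reaction energy in electronic energy between the separate, relaxed molecules of the two sides at B3LYP-D3(BJ)/6-31G(d)//B3LYP-D3(BJ)/def2-SVP in the gas phase. Going from B3LYP-D3(BJ)/def2-SVP to B3LYP-D3(BJ)/6-31G(d)//B3LYP-D3(BJ)/def2-SVP, in electronic energy in the gas phase, moves the barrier, counted from the reactant at its lowest located minimum, by 0.8 kcal/mol, which counts as about the same. Two further levels bring other functionals, each with its own basis set. One of them yields a 26.5 kcal/mol barrier in electronic energy above the reactant at its lowest located minimum at M06-2X/def2-TZVP//B3LYP-D3(BJ)/def2-SVP in the gas phase. The two sides then stand apart by a -28.3 kcal/mol reaction energy in electronic energy between the separate, relaxed molecules of the two sides at M06-2X/def2-TZVP//B3LYP-D3(BJ)/def2-SVP in the gas phase. Going from B3LYP-D3(BJ)/def2-SVP to M06-2X/def2-TZVP//B3LYP-D3(BJ)/def2-SVP, in electronic energy in the gas phase, raises the barrier, counted from the reactant at its lowest located minimum, by 7.4 kcal/mol. The remaining level yields a 23.4 kcal/mol barrier in electronic energy above the reactant at its lowest located minimum at ωB97X-D/6-311+G(d,p)//B3LYP-D3(BJ)/def2-SVP in the gas phase. For the two sides, the calculation has a -29.8 kcal/mol reaction energy in electronic energy between the separate, relaxed molecules of the two sides at ωB97X-D/6-311+G(d,p)//B3LYP-D3(BJ)/def2-SVP in the gas phase. Going from B3LYP-D3(BJ)/def2-SVP to ωB97X-D/6-311+G(d,p)//B3LYP-D3(BJ)/def2-SVP, in electronic energy in the gas phase, raises the barrier, counted from the reactant at its lowest located minimum, by 4.4 kcal/mol.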